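The question: in the step `C(=O)(NO)/C=C/c1n(c(cc1)/[CH:8]=[CH:4]/C(=O)c1cccc(c1)Cl)C.[CH:2]1=[CH:1]C[CH:7]=[CH:6]1>>[C@H:1]12C[C@@H:7]([CH:6]=[CH:2]2)[C@H:8]([C@@H:4]1C(c1cccc(c1)Cl)=O)c1n(c(/C=C/C(NO)=O)cc1)C`, which bonds change, what does the transition state look like, and how high is the barrier?

C8 carries a pyrrole ring, attached at the ring carbon next to the nitrogen. That nitrogen bears a methyl group, and the ring carbon on its other side bears an unsaturated side chain ending in a hydroxamic acid. C4, the other alkene carbon, carries a carbonyl group, which links it to a phenyl ring with a chlorine substituent. In the cyclopentadiene, C7-C6 and C2-C1 are the two double bonds, C6-C2 is the single bond between them, and a methylene group joins C7 to C1. C7 and C1 each bear one hydrogen.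

Which bonds must change? C8-C7 forms and C4-C1 forms. C8-C4, C7-C6 and C2-C1 each drop to a single bond, and C6-C2 rises to a double bond. In kind, the step is a Diels-Alder reaction. Both geometries and energies stem from a neural network potential, OrbMol v2. The potential was built to copy ωB97M-V with def2-TZVPD. A small network taught on similar steps at the potential's target DFT level corrected both geometries and energies.

The two alkene carbons of the substrate carry different groups. Do the two new bonds have the same length at the transition state? C4-C1 at the saddle, 2.24 Å, is longer than C8-C7, 2.17 Å. Set beside these stand C8-C7 measuring 1.57 Å at the product end of the path and C4-C1 measuring 1.58 Å at the path's product end.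

How much bonding do the atoms share at the transition state? Bond orders (Wiberg) and charges were computed with GFN2-xTB. The two new bonds appear with C8-C7 with a bond order of 0.33 in the transition state and C4-C1 with a bond order of 0.29. The alkene of the substrate shows C8-C4 with a bond order of 1.39. Within the cyclopentadiene, the computation returns C7-C6 with a bond order of 1.44, C6-C2 with a bond order of 1.41 and C2-C1 with a bond order of 1.47.

Which partner gives charge to the other? The cyclopentadiene has given up electron density at the transition state, and the substrate has taken up electron density at the saddle point.

How high is the barrier, and where does the step finish? Barriers count from the two partners' complex, in gas-phase electronic energy. The calculation shows an activation barrier of 19.4 kcal/mol. For the step as a whole there is a -19.6 kcal/mol reaction energy between the path's two minima. A single arrangement and conformer of the partners was followed, and a lower one may exist. The carbonyl group on the alkene lies away from the diene (exo), and the other approach is not told here.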